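`CC(C)(C)[C:7](/[CH:4]=[N:6]/C)=[C:1](C)[CH3:5]>>CC(C)(C)/[C:7](=[CH:4]/[NH:6]C)[C:1](C)=[CH2:5]`

`C/[N:6]=[CH:4]/[C:7](C1CCC1)=[C:1](C)[CH3:5]>>C[NH:6]/[CH:4]=[C:7](/C1CCC1)[C:1](C)=[CH2:5]`

Taken from left to right as drawn, the one reaction is a [1,5] sigmatropic shift of hydrogen from a methyl group, cis to the imine carbon and facing the lone pair of nitrogen, to the nitrogen of a 1-azadiene, giving a dienamine and so is the other.

The tert-butyl member carries a tert-butyl group on C7, and the cyclobutyl member carries a cyclobutyl group on that atom. The left-hand side of each reaction is an azadiene: N6 bears a methyl group and is double-bonded to C4, C4 is joined to C7, C7 is double-bonded to C1, and C1 bears two methyl groups, one of them C5 with H5. The right-hand side of each reaction is a dienamine, with the former H5 on N6 and a methylene end at C5. The same bonds change in both members. H5-N6 forms and H5-C5 breaks. C5-C1 rises to a double bond, C7-C4 rises to a double bond, C1-C7 drops to a single bond and C4-N6 drops to a single bond. On both sides the changed group sits directly on C7, an atom whose bonds change, as C7 belongs to both C1-C7 and C7-C4. N6 and C5, the atoms that lose or gain H5, each lie two bonds from C7.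

A reaction energy is, for both members, the difference between the reactant and the product, each at its lowest located minimum, left-hand side subtracted from right-hand side; what is compared throughout is the electronic reaction energy in the gas phase; lower means more negative or less positive, and a lower member is named only where the two differ by more than 1.0 kcal/mol; the four numbers rest on the structures optimised at B3LYP-D3(BJ)/def2-SVP.

The tert-butyl member has a reaction energy of -2.8 kcal/mol at B3LYP-D3(BJ)/def2-SVP, the cyclobutyl member one of 1.5 kcal/mol; the two differ by 4.3 kcal/mol, with the tert-butyl member the lower.

At B3LYP-D3(BJ)/def2-TZVP the tert-butyl member shows a reaction energy of -2.2 kcal/mol, the cyclobutyl member one of 1.4 kcal/mol; the difference comes to 3.6 kcal/mol, and the lower value belongs to the tert-butyl member.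

Subtracting the tert-butyl member's reaction energy from the cyclobutyl member's gives the energy of a formal exchange: the cyclobutyl member's reaction forwards, the tert-butyl member's backwards.

From B3LYP-D3(BJ)/def2-SVP to B3LYP-D3(BJ)/def2-TZVP, +0.6 kcal/mol is the shift of the tert-butyl member's reaction energy and -0.1 kcal/mol that of the cyclobutyl member's; the difference was +4.3 kcal/mol and becomes +3.6 kcal/mol: a change of 0.7 kcal/mol.

From 46 reactions of this class 57 pairs were formed and counted: the median sizes are 0.3 kcal/mol for the shift of a reaction energy and 0.2 kcal/mol for the change of a difference; in eight pairs out of ten the change stays at 0.8 kcal/mol or less; a lower member can be named at B3LYP-D3(BJ)/def2-SVP in 50 pairs: at B3LYP-D3(BJ)/def2-TZVP the same member is lower in 46, the other in none, and the call is too close in 4; this pair was itself counted.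

For one more pair from the class, take the difference as it stands at B3LYP-D3(BJ)/def2-SVP and use that value at B3LYP-D3(BJ)/def2-TZVP: eight pairs out of ten stay within 0.8 kcal/mol; the ranking is kept in 46 of 50 ranked pairs; one reaction energy alone shifts by 0.3 kcal/mol in the median, more than the 0.2 kcal/mol of a difference but short of double; the 0.8 kcal/mol reflects how the differences scatter, not how accurate either level is.

Carried over unchanged, this pair's difference would be off by 0.7 kcal/mol, within the 0.8 kcal/mol allowed; and the tert-butyl member keeps the lower reaction energy from B3LYP-D3(BJ)/def2-SVP to B3LYP-D3(BJ)/def2-TZVP.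

How often such an estimate holds was counted on some computed cases of the class; for further cases it may hold less often.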